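Let us begin with what the forecaster could see: the drawn structures, the bonds that change, the level and the medium. What it could not see is any number from the calculation, so we start where it started, at the board, with nothing but the drawing.

The step in front of us is `O=[c:1]1[o:5][c:9](-c2ccc(-c3ccccc3Cl)s2)[n:4][s:7]1>>O=[C:1]=[O:5].Clc1ccccc1-c1ccc([C:9]#[N+:4][S-:7])s1`.

The step drawn here, read from left to right, is a loss of carbon dioxide from a 1,3,4-oxathiazol-2-one to a nitrile sulfide.

The reactant `O=[c:1]1[o:5][c:9](-c2ccc(-c3ccccc3Cl)s2)[n:4][s:7]1` is a five-membered ring. Let us walk around it. C1 carries the exocyclic oxygen, O5 links C1 to C9, C9 carries the thienyl group with its chlorophenyl substituent, N4 joins C9 to S7, and S7 is bonded back to C1. Two ring bonds break, C9-O5 and S7-C1. The atoms C1 and O5 leave with the exocyclic oxygen as carbon dioxide, `O=[C:1]=[O:5]`, and C9, N4 and S7 remain in `[S-:7][N+:4]#[C:9]c1ccc(-c2ccccc2Cl)s1`. C9-N4 is drawn double in the ring and triple in the product, and C1-O5 is drawn single in the ring and double in carbon dioxide.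

Now we follow the forecaster's thinking. The forecaster expected the release of carbon dioxide to supply the driving force, and it thought the high energy of the nitrile sulfide would partly offset that. It reasoned that the thienyl group on C9 would stabilise the positive character developing there and would lower the barrier somewhat. From these considerations the forecaster guessed a figure for the barrier.

Then come the two breaking bonds. The forecaster reasoned that C9 would have to shed O5 to develop its triple bond to N4. It expected C9-O5 to stretch the more in fractional terms. It also expected the already long and soft S7-C1 to stretch less in relative terms and to be the longer bond in absolute length at the transition state. The forecaster reasoned that bond breaking would be advanced while the two products would still be associated, and it concluded that the transition state would lie near the middle of the path.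

We keep all that on the left of the board and fill in the right-hand side from the calculation, beginning with the carbon-oxygen bond in the ring. The optimised structures have C9-O5 measuring 1.37 Å at the reactant end of the path and C9-O5 measuring 2.04 Å at the transition state. The forecast of 1.95 Å for C9-O5 came out 0.09 Å too short, which counts as a hit.

We move across the ring to the carbon-sulfur bond, and the computed geometries have S7-C1 measuring 1.79 Å at the reactant end of the path and S7-C1 measuring 2.19 Å at the transition state. The forecast of 2.30 Å for S7-C1 came out 0.11 Å too long, which counts as a hit.

From lengths we turn to the electronic bookkeeping: by bond order is meant the Wiberg bond order in the IAO basis, by charge the IAO charge, at B3LYP-D3(BJ)/def2-SVP. The two breaking bonds carry a bond order of 0.27 for C9-O5 at the transition state and a bond order of 0.53 for S7-C1. Beside them we write a bond order of 2.18 for C9-N4 and a bond order of 1.54 for C1-O5. The charges go on the board in pairs, beginning with S7 with a charge of 0.35 e at the reactant end of the path and S7 with a charge of 0.11 e at the transition state. The ring oxygen gives the second pair, O5 with a charge of -0.30 e at the reactant end of the path and O5 with a charge of -0.43 e at the transition state.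

What about the sequence of events? Along the path the bonds change in one stage, and along the path C9-O5 changes before S7-C1. How far has each breaking bond come? C9-O5 stands at 74% of its change in bond order at the transition state, and S7-C1 stands at 49% of its change in bond order. On average the two breaking bonds stand at 61% of their change in bond order. The blind forecast that the transition state would be central does not hold: this is a late transition state.

That leaves the energies, and energies are given in electronic energy with zero-point energy at ωB97M-V/def2-TZVP//B3LYP-D3(BJ)/def2-SVP in the gas phase, unless something else is named, and a barrier is counted from the minimum at the reactant end of the path. The overall step comes with a 15.8 kcal/mol reaction energy in electronic energy with zero-point energy between the minima at the two ends of the path at ωB97M-V/def2-TZVP//B3LYP-D3(BJ)/def2-SVP in the gas phase. The guess that the driving force from carbon dioxide release would be only partly offset does not hold at this level: between these minima the step is uphill. Between the two ends of the path stands a barrier of 39.7 kcal/mol in electronic energy with zero-point energy above the minimum at the reactant end of the path at ωB97M-V/def2-TZVP//B3LYP-D3(BJ)/def2-SVP in the gas phase. The blind forecast of 31.0 kcal/mol for the barrier in electronic energy with zero-point energy above the minimum at the reactant end of the path at ωB97M-V/def2-TZVP//B3LYP-D3(BJ)/def2-SVP in the gas phase came out 8.7 kcal/mol too low.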